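`O=[c:6]1[o:5][n:7][c:9](-[c:8]2ccc(-c3cccc(F)c3)nc2)[o:2]1`

The bonds to be made and broken, C8-N7 on the one side and C8-C9, N7-O5 and C6-O2 on the other, are those of the labelled reaction `O=[c:6]1[o:5][n:7][c:9](-[c:8]2ccc(-c3cccc(F)c3)nc2)[o:2]1>>O=[C:6]=[O:5].Fc1cccc(-c2cc[c:8]([N:7]=[C:9]=[O:2])cn2)c1`. As drawn, from left to right, this step is a loss of carbon dioxide from a dioxazolone to an isocyanate (the Lossen type). The reactant `O=[c:6]1[o:5][n:7][c:9](-[c:8]2ccc(-c3cccc(F)c3)nc2)[o:2]1` holds a five-membered ring of the atoms O2, C6, O5, N7 and C9. C6 stands between the two ring oxygens, O2 and O5, and carries a third oxygen outside the ring as its carbonyl group. O5 is bonded to N7, and N7 carries no substituent outside the ring; its other neighbour is C9. C9 stands between N7 and O2, and its one bond outside the ring is C8-C9. C8 belongs to a pyridine ring and stands meta to the ring nitrogen. Para to C8, the pyridine carries a phenyl ring, which has a fluorine atom meta to the link between the two six-membered rings. Apart from C8, no atom of these two rings is labelled as reacting, and the fluorine atom, the phenyl ring and the link to the pyridine stand on both sides of the arrow as drawn.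

The breaking of N7-O5 and C6-O2 opens the five-membered ring at two places and divides its atoms into two sets: C6 and O5, with the carbonyl oxygen, and N7, C9 and O2. C8-C9 breaks and C8-N7 forms, so the pyridine carbon C8, bonded to C9 in the reactant, is bonded to N7 in the product. New in the isocyanate `[O:2]=[C:9]=[N:7][c:8]1ccc(-c2cccc(F)c2)nc1` is the chain from C8 through N7 to C9 and O2, with C9 doubly bonded to both N7 and O2. New in carbon dioxide, `O=[C:6]=[O:5]`, is the double bond O5-C6.

Both barriers count from the reactant at its lowest located minimum, at B3LYP-D3(BJ)/def2-SVP, with geometries and harmonic frequencies of that level, as an ideal gas at 298.15 K and 1 atm; in this class one molecule passes through the saddle point. A Gibbs free energy of activation adds to the electronic barrier the changes in zero-point energy, thermal enthalpy and, times minus the temperature, entropy. This reaction's barrier: 41.9 kcal/mol in electronic energy, 37.4 kcal/mol in free energy; the correction is -4.5 kcal/mol. The entropy term alone comes to -2.1 kcal/mol: a single molecule keeps its translation and nearly all its rotation on the way to the saddle point. 233 reactions of the class are counted: their median correction is -4.2 kcal/mol, and four of five run from -4.8 kcal/mol to -3.7 kcal/mol; here it lies inside that range. What to try on a further reaction of the class: take off 4.2 kcal/mol, allow a margin of 0.6 kcal/mol; at least four cases in five stayed inside that. Here: 41.9 kcal/mol less 4.2 kcal/mol leaves 37.7 kcal/mol, against 37.4 kcal/mol computed: 0.3 kcal/mol apart, inside the margin.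

How often such an estimate holds was counted on some computed cases of the class; for further cases it may hold less often.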